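What does the drawing of `C/[N:2]=[C:1](\C)[O:6][c:4]1ccc(C(=O)C(F)(F)F)cc1` settle before anything is computed? C1 carries a methyl group and is joined to N2 and to O6. N2 carries a second methyl group. O6 links C1 to the ring carbon C4, and the ring bears the trifluoroacetyl group para to C4. In the product, `C[C:1](=[O:6])[N:2](C)[c:4]1ccc(C(=O)C(F)(F)F)cc1`, the ring stands on N2, and O6 is bonded to C1 alone. So C4-N2 forms and C4-O6 breaks. O6-C1 rises to a double bond, and C1-N2 drops to a single bond.

The drawings say nothing on how high the climb is, where its top lies, how the two bonds at C4 keep pace, or whether the path stops anywhere between its ends. Each of these needs an answer of its own. A forecast from the structures alone comes first.

From the structures one would expect N2 to attack C4 as a nucleophile, with O6 as the leaving group. The forecaster reasoned that N2 and O6 would both have to bond to C4 in the transition state, and that this would make the climb costly. It thought that the trifluoroacetyl group should take up negative charge from the ring and should lower the barrier. The forecaster expected addition and then elimination, with the new C4-N2 bond running ahead of the stretching of C4-O6. It reasoned that the ring could hold the extra charge for a while. The path should still pass a single transition state with no separate minimum. That transition state would sit roughly midway between the two drawn structures.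

Before any number, two terms need fixing. Energies are given in electronic energy at B3LYP-D3(BJ)/def2-SVP in the gas phase, unless something else is named, and a barrier is counted from the minimum at the reactant end of the path. By bond order is meant the Wiberg bond order in the IAO basis.

What should one look at near the reactant end? The two distances at C4, with the energy beside them. At 3% of the stretch of the path in which the bonds change the electronic energy at B3LYP-D3(BJ)/def2-SVP in the gas phase is 14.6 kcal/mol above the minimum at the reactant end of the path, with C4-N2 at 2.26 Å (bond order 0.05), C4-O6 at 1.40 Å (0.95).

Now the question of height: how much stands between the two ends? The calculation gives a barrier of 34.4 kcal/mol in electronic energy above the minimum at the reactant end of the path at B3LYP-D3(BJ)/def2-SVP in the gas phase. A second figure to set beside it is a barrier of 34.0 kcal/mol in electronic energy above the minimum at the reactant end of the path at ωB97M-V/def2-TZVP//B3LYP-D3(BJ)/def2-SVP in the gas phase. On the height of the climb, the blind forecast of 32.0 kcal/mol for the barrier in electronic energy above the minimum at the reactant end of the path at B3LYP-D3(BJ)/def2-SVP in the gas phase came out 2.4 kcal/mol too low.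

Where does that top stand along the path? The transition state lies at 39% of the stretch of the path in which the bonds change. As for its place between the two ends, the blind forecast that the transition state would be central holds: judged by how far the bond changes have come, the transition state is central.

What can be said of the two bonds at C4 at that point? At the transition state, C4-O6 is less advanced than C4-N2. One more measure is worth asking for: where does each bond pass the midpoint of its change? C4-N2 reaches half of its change at 38% of the stretch of the path in which the bonds change, and C4-O6 reaches half of its change at 47% of that stretch. Regarding the sequence of the two bonds: the blind forecast that C4-N2 would change before C4-O6 along the path has the numbers leaning its way: they put C4-N2 ahead, though not by enough on every measure for a firm call.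

Past the top, the same two distances at C4 are the thing to inspect. At 50% of the stretch of the path in which the bonds change the electronic energy at B3LYP-D3(BJ)/def2-SVP in the gas phase is 30.8 kcal/mol above the minimum at the reactant end of the path, with C4-N2 at 1.64 Å (bond order 0.75), C4-O6 at 1.74 Å (0.47).

One question remains: does anything interrupt the path between its ends? The blind forecast that the path would run in one stage holds: the path runs in one stage.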